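Bonds to make and break in `c1coc(C[C:5]#[CH:1])n1.C[S:2][OH:6]>>C[S@:2](/[CH:1]=[CH:5]/Cc1ncco1)=[O:6]`: C5-H6 and C1-S2 form, O6-H6 breaks.

As drawn, from left to right, this step is a syn addition of a sulfenic acid to an alkyne over five centres, giving the vinyl sulfoxide.

Notes to self on who is who. The alkyne partner `[CH:1]#[C:5]Cc1ncco1` is a terminal alkyne: C1 carries one hydrogen, and C5 carries a methylene group. That methylene joins the alkyne to an oxazole, a five-membered ring, at the ring carbon between the ring oxygen and the ring nitrogen. The other partner `C[S:2][OH:6]` is a small sulfenic acid: S2 bears a methyl group and O6, and O6 bears H6. Watch the direction of addition: the sulfur goes to the terminal carbon C1, and H6 goes from O6 to the internal carbon C5. In the product `C[S@@:2](=[O:6])/[CH:1]=[CH:5]/Cc1ncco1`, C1-C5, a triple bond in the alkyne, is a double bond. C1 now bears its hydrogen and S2, and C5 bears the former H6 and the methylene group. The sulfur-oxygen bond, single in the acid, is drawn double, and the sulfur is drawn as a stereocentre. The sulfinyl group and the methylene group are drawn trans across the new alkene.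

Geometries from B3LYP-D3(BJ)/def2-SVP; on them electronic energies in the gas phase, barriers from the separated molecules. This step's barrier reads 15.3 kcal/mol at M06-2X/def2-TZVP and 14.8 kcal/mol at ωB97M-V/def2-TZVP, a move by -0.5 kcal/mol. The median move among 338 steps of its class computed alike is -0.6 kcal/mol; eight of ten of those steps lie between -1.1 kcal/mol and -0.3 kcal/mol: this step lies inside that span. The class's median added to the barrier at M06-2X/def2-TZVP estimates the barrier at ωB97M-V/def2-TZVP for a next step computed alike, 0.5 kcal/mol being the allowance: in eight of ten cases or more a counted step stayed within the allowance. Left as it stands, this step's 15.3 kcal/mol at M06-2X/def2-TZVP lies 0.5 kcal/mol from its barrier at ωB97M-V/def2-TZVP; the sum comes to 14.7 kcal/mol with the median, 0.1 kcal/mol away: within the allowance. The 338 steps counted include this step.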